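Question: which bonds does this step break, and what does each side of it consist of?

In the reactant `C[C:1]1=[CH:7][C@@H:8]2[C:2](=O)[O:9][C@H:11]1[C:5](Br)=[C:3]2C`, C8 and C11 each carry one hydrogen. C2, bonded to C8, carries a carbonyl oxygen and is bonded to O9, which links it to C11. C3, next to C8, bears a methyl group; next to C11 stand C5, which bears the bromine, and C1, which bears the second methyl group. The product side is `C[c:1]1[cH:7][cH:8][c:3](C)[c:5](Br)[cH:11]1` with `O=[C:2]=[O:9]`.

The step drawn here, read from left to right, is a retro-Diels-Alder loss of carbon dioxide from the bicyclic adduct of a 2-pyrone and an alkyne.

Three bridges of two atoms each join C8 and C11 in the reactant: C7 and C1, C3 and C5, C2 and O9. The first product is a brominated benzene: C1, C7, C8, C3, C5 and C11 form its six-membered ring, with the two methyl groups para to each other and the bromine ortho to the methyl group on C3. The second product is carbon dioxide, built from C2, its carbonyl oxygen and O9.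

C8-C2 breaks and C11-O9 breaks. No new bond joins two atoms that were apart in the reactant. O9-C2 rises to a double bond. C8-C7, C8-C3, C1-C11 and C11-C5, drawn single in the reactant, gain double-bond character as bonds of the benzene ring. C7-C1 and C3-C5, drawn double in the reactant, are bonds of that ring in the product.

A reaction energy is the difference between the separate, relaxed molecules of the two sides; both levels are run on one set of geometries, from B3LYP-D3(BJ)/def2-SVP; all energies are electronic energies in the gas phase.

For this step the calculation gives a reaction energy of -43.7 kcal/mol at M06-2X/def2-TZVP and of -41.1 kcal/mol at ωB97M-V/def2-TZVP, a shift of +2.6 kcal/mol.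

For this class (367 counted steps), the median shift is +2.7 kcal/mol, with eight of ten between +2.4 kcal/mol and +3.2 kcal/mol; among those counted, this step lies inside that span.

On a further step of the class, add 2.7 kcal/mol to its reaction energy at M06-2X/def2-TZVP to estimate the one at ωB97M-V/def2-TZVP, allowing 0.5 kcal/mol, that span's farthest reach from its median; what the margin covers is the shift's spread among the counted steps, not the error of either level.

For this step the rule yields -43.7 kcal/mol plus 2.7 kcal/mol, that is -41.0 kcal/mol; at ωB97M-V/def2-TZVP the calculation gives -41.1 kcal/mol, 0.1 kcal/mol away, inside the margin.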